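Start at the reactant end of the path, with the two partners as drawn and every bond still in its place: `c1ccc([C:5]#[N+:7][S-:3])cc1.c1cc([CH:9]=[CH2:4])cs1>>c1ccc([C:5]2=[N:7][S:3][CH2:4][C@H:9]2c2ccsc2)cc1`. As drawn, from left to right, this step is a 1,3-dipolar cycloaddition of a nitrile sulfide to an alkene.

The left partner, `[S-:3][N+:7]#[C:5]c1ccccc1`, has a phenyl ring on C5. C5 is triple-bonded to N7, which carries a formal positive charge, and N7 is joined to S3, which carries a formal negative charge. The right partner, `[CH2:4]=[CH:9]c1ccsc1`, has a thiophene ring on C9, and C9 is double-bonded to the methylene end C4. At this end of the path C5 and C9 stand in different molecules, as do S3 and C4.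

The product, `c1ccc([C:5]2=[N:7][S:3][CH2:4][C@H:9]2c2ccsc2)cc1`, holds a five-membered ring of one nitrogen, one sulfur and three carbons. Going round that ring from C5 one meets N7, S3, C4 and C9. Two bonds form, then: C5-C9 and S3-C4. C9-C4 drops to a single bond. C5-N7 is drawn triple on the left of the arrow and double on the right. The phenyl ring stays on C5, and the thiophene ring stays on C9.

Following these atoms along the path calls for energies and bond orders. Unless something else is named, barriers are counted from the complex of the two partners and given in electronic energy, in the gas phase, at B3LYP-D3(BJ)/def2-SVP. The bond orders are of Wiberg's kind, in the IAO basis and the charges are IAO charges. Where does the transition state lie on the path? The transition state lies at 44% of the stretch of the path in which the bonds change. The atoms to watch there are C5, C9, S3 and C4: 44% into the stretch of the path in which the bonds change, the electronic energy at B3LYP-D3(BJ)/def2-SVP in the gas phase stands at 14.9 kcal/mol above the complex of the two partners; C5-C9 is 2.25 Å long (bond order 0.28), S3-C4 is 2.54 Å long (0.36).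

How high is the barrier? The calculation finds a barrier of 14.9 kcal/mol at B3LYP-D3(BJ)/def2-SVP in the gas phase, in electronic energy, above the complex of the two partners. Beside it stands a barrier of 16.3 kcal/mol at ωB97M-V/def2-TZVP//B3LYP-D3(BJ)/def2-SVP in the gas phase, in electronic energy, above the complex of the two partners.

Does the transition state count as early or late by the bond orders? Early or late is judged here by the bond orders: on average the two forming bonds have come 33% of their way at the transition state (early under 40%, late over 60%), which makes it early; the place on the way, in per cent of the stretch, is a second measure. The path runs in one stage.

How do C5-C9 and S3-C4 stand near the close of the stretch in which the bonds change? 99% into the stretch of the path in which the bonds change, the electronic energy at B3LYP-D3(BJ)/def2-SVP in the gas phase stands at 17.8 kcal/mol below the complex of the two partners; C5-C9 is 1.59 Å long (bond order 0.91), S3-C4 is 2.02 Å long (0.91). The path goes on beyond the point at 99% of that stretch: the energy there is still 12.1 kcal/mol above the minimum at the product end of the path. The step as drawn comes out with a -29.9 kcal/mol reaction energy at B3LYP-D3(BJ)/def2-SVP in the gas phase, in electronic energy, between the minima at the two ends of the path. This step's reaction energy is better taken from ωB97M-V/def2-TZVP, which on the same geometries gives -40.6 kcal/mol.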